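`C/[N:7]=[N+:2](\C)[N-:1]c1cccc(Cl)c1.FC(F)(F)[C:3]#[CH:6]>>C[N:7]1[N:2](C)[N:1](c2cccc(Cl)c2)[C:3](C(F)(F)F)=[CH:6]1`

`C/[N:7]=[N+:2](\C)[N-:1]c1ccccc1.FC(F)(F)[C:3]#[CH:6]>>C[N:7]1[N:2](C)[N:1](c2ccccc2)[C:3](C(F)(F)F)=[CH:6]1`

One class holds both reactions shown: taken from left to right as drawn, either one is a 1,3-dipolar cycloaddition of an azimine to an alkyne.

A single change separates the two structures: the 3-chlorophenyl member has a chlorine on its benzene ring where the phenyl member has a hydrogen. The left-hand side of each reaction holds two molecules. One is an open chain of three nitrogens, N7, N2 and N1. N7 carries a methyl group and is double-bonded to N2. N2 carries a methyl group and a formal positive charge. N1 carries a formal negative charge and the benzene ring. The other molecule is the alkyne, identical in both reactions: a triple bond joins C3, which carries a trifluoromethyl group, to C6, which carries a hydrogen. The right-hand side of each reaction holds one molecule, a five-membered ring of N7, N2, N1, C3 and C6, with no formal charges. Two bonds are new there: N7-C6 and N1-C3. N7-N2 drops to a single bond, and C6-C3 drops to a double bond. The benzene ring stands directly on N1 on both sides, at the end of the chain on the left and in the five-membered ring, next to C3, on the right. The chlorine of the 3-chlorophenyl member lies further off, on the benzene ring, two ring bonds from the carbon attached to N1.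

At neither level is a structure relaxed again: reactants and products stand as optimised at B3LYP-D3(BJ)/def2-SVP; only the level changes; the reaction energies stay electronic and in the gas phase; which member has the lower, that is the more negative, reaction energy is said only for differences above 1.0 kcal/mol; a reaction energy is, for both members, the difference between the separate, relaxed molecules of the two sides, left-hand side subtracted from right-hand side.

At B3LYP-D3(BJ)/def2-SVP the 3-chlorophenyl member shows a reaction energy of -60.3 kcal/mol, the phenyl member one of -70.8 kcal/mol; the two differ by 10.5 kcal/mol, with the phenyl member the lower.

The 3-chlorophenyl member has a reaction energy of -50.9 kcal/mol at B3LYP-D3(BJ)/def2-TZVP, the phenyl member one of -59.8 kcal/mol: a difference of 8.9 kcal/mol, and the phenyl member lies lower.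

Run the phenyl member's reaction forwards and the 3-chlorophenyl member's backwards, on paper: the energy of that exchange is the phenyl member's reaction energy less the 3-chlorophenyl member's.

Between B3LYP-D3(BJ)/def2-SVP and B3LYP-D3(BJ)/def2-TZVP the shifts in reaction energy are +9.4 kcal/mol for the 3-chlorophenyl member, +11.0 kcal/mol for the phenyl member: the difference goes from -10.5 kcal/mol to -8.9 kcal/mol, a change of 1.6 kcal/mol.

For 590 counted pairs from 390 reactions of the class, the median shift of a reaction energy is 9.5 kcal/mol in size, the median change of a difference 1.1 kcal/mol; eight in ten differences change by 1.8 kcal/mol or less; of 463 pairs with a lower member at B3LYP-D3(BJ)/def2-SVP, that member is still the lower at B3LYP-D3(BJ)/def2-TZVP in 425, the other one in none, and the call is too close in 38; this pair was itself counted for the class.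

In the case of one more pair from this class, the difference at B3LYP-D3(BJ)/def2-TZVP can be put equal to the one at B3LYP-D3(BJ)/def2-SVP, a rule that is off by 1.8 kcal/mol or less eight times out of ten; the lower member stays the lower in 425 of 463 pairs that can be ranked; a difference changes by 1.1 kcal/mol in the median, a reaction energy on its own shifts by 9.5 kcal/mol: at least twice as much; whether either level is right in itself, these counts do not say.

Carried over unchanged, this pair's difference would be off by 1.6 kcal/mol, within the 1.8 kcal/mol allowed; the phenyl member stays the lower member, at B3LYP-D3(BJ)/def2-SVP and at B3LYP-D3(BJ)/def2-TZVP.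

How often such an estimate holds was counted on some computed cases of the class; for further cases it may hold less often.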